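`CC[CH2:3][C:9](=O)[N-:4][Cl:2]`

Let us start with what has to happen to the bonds: C3-N4 has to be made, and C3-C9 and N4-Cl2 have to be broken, in the reaction that we write on the board as `CC[CH2:3][C:9](=O)[N-:4][Cl:2]>>CC[CH2:3][N:4]=[C:9]=O.[Cl-:2]`.

Take the left side atom by atom. The reactant is `CC[CH2:3][C:9](=O)[N-:4][Cl:2]`. N4 carries the formal negative charge and has two neighbours, Cl2 and C9. C9 has three neighbours: the oxygen, to which it is double-bonded, then N4 and C3. C3 is a methylene carbon with an ethyl group on it.

Now the right side, which holds `CC[CH2:3][N:4]=[C:9]=O` and `[Cl-:2]`. N4 again has two neighbours, but they are now C3 and C9. C9 stands between N4 and the oxygen, with a double bond to each of them. C9-N4 rises to a double bond. The formal negative charge now stands on Cl2, which has no bonded neighbour at all. The left side carries one negative charge overall, and so does the right side. C3 has changed its partner, from C9 to N4.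

As drawn, from left to right, this step is a Hofmann rearrangement of an N-haloamide anion to an isocyanate and a halide ion.

We fix our terms at this point, while the board is still clean. Energies are given in electronic energy at B3LYP-D3(BJ)/ma-def2-SVP (with p functions on hydrogen) in a conductor-like polarizable continuum model of water, unless something else is named, and a barrier is counted from the minimum at the reactant end of the path; the geometries were optimised in that medium too. By bond order is meant the Wiberg bond order in the IAO basis, by charge the IAO charge.

We now go along the path, from the reactant end towards the product end. The path has a single stage.

Where on that path does the transition state lie? The transition state lies at 39% of the stretch of the path in which the bonds change. And how far have the bond changes come there? Judged by how far the bond changes have come at the transition state, 44% on average (under 40% early, over 60% late), the transition state is central; the per cent of the stretch says where it lies on the way, which is another measure.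

We put a finger on C3 and N4, and on the two atoms that they are leaving, C9 and Cl2: at 39% of the stretch of the path in which the bonds change the electronic energy at B3LYP-D3(BJ)/ma-def2-SVP (with p functions on hydrogen) in a conductor-like polarizable continuum model of water is 14.4 kcal/mol above the minimum at the reactant end of the path, with C3-N4 at 2.07 Å (bond order 0.28), C3-C9 at 1.71 Å (0.59), N4-Cl2 at 2.47 Å (0.29).

How does N4-Cl2 stand against the two bonds at C3 in that structure? At the transition state, N4-Cl2 is further along than C3-N4, and at the transition state, C3-C9 is less advanced than N4-Cl2.

How high is the climb from the reactant end? The calculation gives a 14.4 kcal/mol barrier in electronic energy above the minimum at the reactant end of the path at B3LYP-D3(BJ)/ma-def2-SVP (with p functions on hydrogen) in a conductor-like polarizable continuum model of water. Beside it we set a 20.7 kcal/mol barrier in electronic energy above the minimum at the reactant end of the path at ωB97M-V/def2-TZVP//B3LYP-D3(BJ)/ma-def2-SVP (with p functions on hydrogen) in a conductor-like polarizable continuum model of water.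

Do the three bonds change together or one after the other? Along the path C3-N4 lags behind N4-Cl2, and along the path C3-C9 lags behind N4-Cl2. We can mark each bond on the board with its own tick: N4-Cl2 is half changed at 30% of the stretch of the path in which the bonds change, C3-C9 is half changed at 46% of that stretch, and C3-N4 is half changed at 55% of that stretch.

We keep our eyes on the same three bonds, C3-N4, C3-C9 and N4-Cl2, and move on along the path: at 98% of the stretch of the path in which the bonds change the electronic energy at B3LYP-D3(BJ)/ma-def2-SVP (with p functions on hydrogen) in a conductor-like polarizable continuum model of water is 26.7 kcal/mol below the minimum at the reactant end of the path, with C3-N4 at 1.51 Å (bond order 0.88), C3-C9 at 2.15 Å (0.05), N4-Cl2 at 3.08 Å (0.01).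

At 98% of that stretch the path is not yet at its end: the energy there lies 19.2 kcal/mol above the minimum at the product end of the path. The step comes with a -45.9 kcal/mol reaction energy in electronic energy between the minima at the two ends of the path at B3LYP-D3(BJ)/ma-def2-SVP (with p functions on hydrogen) in a conductor-like polarizable continuum model of water. On the same geometries the more reliable ωB97M-V/def2-TZVP gives this step a reaction energy of -38.5 kcal/mol.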